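What did the forecaster have in hand, and what was hidden from it? It had the two reactants, `C=[C:7]=[N:1]C` and `C[C:3](=O)[OH:5]`, the product `C=[C:7]([N:1](C)[C:3](C)=O)[OH:5]`, and the bonds that change. It had no length, no bond order and no energy from any calculation.

The drawn structures say this much. N1-C3 forms, C7-O5 forms, and C3-O5 breaks. N1-C7, drawn double in the reactant, drops to a single bond in the product. The hydroxyl hydrogen sits on O5 on both sides. N1, C3, O5 and C7 are the reacting atoms, and they make up a ring of four.

From that, how did the guesses arise? The forecaster reasoned that a ring of this size would be costly to build. It reasoned that the bond from the acid carbon to its hydroxyl oxygen would have to give way with no proton transfer and no second acid molecule to help. The forecaster thought that the methyl group on nitrogen and the terminal methylene group would help both new bonds a little. It therefore expected a high barrier. The forecaster judged that the energies of the two sides would differ little, and it expected a central transition state for that reason. It expected the breaking bond to be much stretched there, and it expected the new bond to oxygen to be long.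

Bond orders (Wiberg, IAO basis) and IAO charges are ours, at B3LYP-D3(BJ)/def2-SVP on the geometries of the RGD1 data set. The saddle point and the energies are that set's own: electronic energies at B3LYP-D3/TZVP in the gas phase, each side as the set optimised it, each molecule on its own. The set assigned the saddle point to this reaction with a trained classifier, and it reports no path followed from it at a DFT level.

What has to be known to begin with is the geometry of the four-membered ring. At the new bond to oxygen the optimised structure has C7-O5 measuring 1.90 Å at the transition state. On this distance, the forecast of 1.90 Å for C7-O5 was exactly right, which counts as a hit. How stretched is the bond that breaks? The same structure shows C3-O5 measuring 1.70 Å. The forecast of 1.95 Å for C3-O5 was 0.25 Å too long. The third side of the ring that changes as drawn is the nitrogen-carbon contact, with N1-C3 measuring 1.79 Å.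

Lengths alone do not say how much bonding there is, and for that the bond orders are needed. The analysis assigns a bond order of 0.50 for N1-C3, a bond order of 0.38 for C7-O5 and a bond order of 0.55 for C3-O5. The fourth side of the ring carries a bond order of 1.58 for N1-C7.

How far has each bond come, counted as a share of its whole change? For the two new bonds, N1-C3 has made 44% of its change in bond order, and C7-O5 has made 36% of its change in bond order. For the breaking one, C3-O5 has made 49% of its change in bond order. C3-O5 and N1-C3 are about equally far along at the transition state. Over the ring as a whole, on average the three forming and breaking bonds stand at 43% of their change in bond order at the transition state, and the same analysis yields a synchronicity of 0.92 at the transition state. Where does that place the saddle point between the two sides? The blind forecast that the transition state would be central holds: the transition state is central.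

The energies remain. What separates product from reactants is a -24.8 kcal/mol reaction energy. At this level, the product lies further below the separate reactants than the forecaster expected when it guessed that the two sides would differ little. For the way back, the data set has a 67.9 kcal/mol reverse barrier above the product. And how high is the climb in the forward direction? The saddle point stands at a barrier above the separate reactants that comes to 43.1 kcal/mol. Against that figure, the blind forecast of 35.0 kcal/mol for the barrier was 8.1 kcal/mol too low.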